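In `Fc1cccc([C:3]#[CH:2])c1.C[S:9][OH:4]>>C[S@:9]([C:3](c1cccc(F)c1)=[CH2:2])=[O:4]`, a fluorophenyl ring sits on C3 of the alkyne, a lone hydrogen sits on C2, and a methyl group sits on S9 of the sulfenic acid. As drawn, from left to right, this step is a syn addition of a sulfenic acid to an alkyne over five centres, giving the vinyl sulfoxide. The alkyne `[CH:2]#[C:3]c1cccc(F)c1` has its fluorine meta to the ring carbon that carries C3. In `C[S:9][OH:4]`, S9 is bonded to the methyl carbon and to O4, and O4 carries H4. O4-H4 breaks: H4 leaves O4 and passes to C2, where C2-H4 forms. C3-S9 forms, joining the sulfur to the carbon that bears the ring. C2-C3 is drawn as a triple bond on the left and as a double bond on the right, and the sulfur-oxygen link is drawn single on the left and double on the right. In the product `[CH2:2]=[C:3](c1cccc(F)c1)[S@@:9](C)=[O:4]`, C2 is a methylene end, C3 carries the ring and S9, and S9 carries the methyl group and O4 and is drawn as a stereocentre with one set handedness. Barriers are heights above the separated molecules; the level is B3LYP-D3(BJ)/def2-SVP throughout, and the kind of energy is electronic; nothing was optimised in a solvent model: the gas-phase geometries are kept, and the energy in such a model is computed on them as they are. In the gas phase this step's barrier is 6.3 kcal/mol; in a conductor-like polarizable continuum model of acetonitrile it is 9.4 kcal/mol, and the shift is +3.1 kcal/mol. With 338 steps of this class counted, the median of the shifts is +3.0 kcal/mol, and +2.3 kcal/mol to +3.7 kcal/mol is the span of eight in ten; this step belongs to those counted and lies within that span. As for a further step of this class, to get the barrier in the conductor-like model of acetonitrile, add 3.0 kcal/mol to the one in the gas phase, plus or minus 0.7 kcal/mol, the farthest that the span runs from its median; that margin is on the change of medium alone. On the present step 6.3 kcal/mol plus 3.0 kcal/mol comes out at 9.3 kcal/mol; computed in the conductor-like model of acetonitrile, the barrier is 9.4 kcal/mol; the two lie 0.1 kcal/mol apart, inside the margin; with nothing added the gap would be 3.1 kcal/mol.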